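`C[B:4](C)[CH2:5][C:9](c1cccc([N+](=O)[O-])c1)=[O:1]`

B4-O1 is the new bond to be made, and B4-C5 is the bond to be broken, in this reaction: `C[B:4](C)[CH2:5][C:9](c1cccc([N+](=O)[O-])c1)=[O:1]>>C[B:4](C)[O:1][C:9](c1cccc([N+](=O)[O-])c1)=[CH2:5]`. The step drawn here, read from left to right, is a 1,3-shift of boron from carbon to oxygen in an alpha-boryl ketone. The reactant is a neutral ketone. Its carbonyl carbon C9 carries three groups: O1 by a double bond, the methylene carbon C5 by a single bond, and a benzene ring by a single bond. That ring bears a nitro group in the meta position relative to C9. The nitro group is drawn with a positive nitrogen and a negative oxygen, and it appears unchanged on both sides of the reaction, as do all six ring carbons. C5 bears two hydrogens besides its bonds to B4 and C9. B4 has three neighbours, C5 and two methyl groups, and carries no formal charge. O1 is bonded to C9 alone. Boron and oxygen therefore stand at the two ends of a chain of four atoms, running B4, C5, C9, O1, and every bond that changes lies on or closes this chain. One bond forms and one breaks: B4-O1 is the new bond, and B4-C5 breaks. Two further bonds change their order in the same step: C5-C9 rises to a double bond, and C9-O1 drops to a single bond. New in the product are the boron-oxygen link and a terminal carbon-carbon double bond: O1 now joins B4 to C9, and C5 is a methylene end. Both barriers are electronic energies in the gas phase, counted from the reactant at its lowest located minimum, on geometries from B3LYP-D3(BJ)/def2-SVP. From M06-2X/def2-TZVP to ωB97M-V/def2-TZVP this step's barrier goes from 9.3 kcal/mol to 9.8 kcal/mol: by +0.5 kcal/mol. Of its class 59 steps are computed alike: for them that move has a median of +0.5 kcal/mol, and eight of ten lie between +0.1 kcal/mol and +1.0 kcal/mol: this step lies inside that span. Between M06-2X/def2-TZVP and ωB97M-V/def2-TZVP the class's median move is small, +0.5 kcal/mol: on a next step of this class computed alike it is the allowance that counts: 0.5 kcal/mol around the barrier at M06-2X/def2-TZVP with the median added, as in eight of ten or more of these steps. For this step the sum is 9.8 kcal/mol and the barrier at ωB97M-V/def2-TZVP 9.8 kcal/mol: 0.0 kcal/mol apart, within the allowance; with nothing added the two barriers lie 0.5 kcal/mol apart; this step is one of the 59 steps counted.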